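`COC(=O)[C:6](=[CH2:2])[CH2:1][CH2:9][C:7](C(=O)OC)=[CH2:3]`

Each of the two alkene units in this molecule is a methylene carbon doubly bonded to a carbon that bears an ester group: C2 on C6 and C3 on C7. Two methylene carbons, C1 and C9, link C6 to C7, and each carries only hydrogens. The reaction as drawn is `COC(=O)[C:6](=[CH2:2])[CH2:1][CH2:9][C:7](C(=O)OC)=[CH2:3]>>COC(=O)[C:6]([CH2:2][CH2:3][C:7](C(=O)OC)=[CH2:9])=[CH2:1]`. Reading the two sides atom by atom, C2-C3 forms and C1-C9 breaks. C6-C1 rises to a double bond and C9-C7 rises to a double bond, while C2-C6 drops to a single bond and C7-C3 drops to a single bond. The ester groups stay on C6 and C7. As drawn, from left to right, this step is a Cope rearrangement. The molecules on the two sides of this step are the same, though atoms have changed places: the step is degenerate.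

The saddle point of this step was located at B3LYP-D3(BJ)/def2-SVP in the gas phase, as were the minima on both sides. At the saddle point the reacting atoms form a ring of six atoms with a boat shape, lying roughly as in the boat form of cyclohexane. Every other level discussed here is a single point on those optimised structures. How high is the barrier at the level of the optimisation? What does each other level give for the barrier and for the reaction energy, and by how much does each shift the barrier?

Unless something else is named, barriers are counted from the reactant at its lowest located minimum and given in electronic energy, in the gas phase, at B3LYP-D3(BJ)/def2-SVP. The step has a barrier that comes to 35.6 kcal/mol above the reactant at its lowest located minimum, in electronic energy at B3LYP-D3(BJ)/def2-SVP in the gas phase. Between its two ends the calculation finds a reaction energy that comes to 0.0 kcal/mol between the reactant and the product, each at its lowest located minimum, in electronic energy at B3LYP-D3(BJ)/def2-SVP in the gas phase.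

Next comes a change of basis set alone, to B3LYP-D3(BJ)/def2-TZVP. This single point yields a barrier that comes to 35.6 kcal/mol above the reactant at its lowest located minimum, in electronic energy at B3LYP-D3(BJ)/def2-TZVP//B3LYP-D3(BJ)/def2-SVP in the gas phase. For the two ends of the step, the computed result is a reaction energy that comes to 0.0 kcal/mol between the reactant and the product, each at its lowest located minimum, in electronic energy at B3LYP-D3(BJ)/def2-TZVP//B3LYP-D3(BJ)/def2-SVP in the gas phase. Set against B3LYP-D3(BJ)/def2-SVP, B3LYP-D3(BJ)/def2-TZVP//B3LYP-D3(BJ)/def2-SVP moves the barrier, counted from the reactant at its lowest located minimum, by 0.0 kcal/mol: the two values count as about the same; both barriers are in electronic energy in the gas phase.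

A last single point gives the step a barrier that comes to 40.3 kcal/mol above the reactant at its lowest located minimum, in electronic energy at M06-2X/def2-TZVP//B3LYP-D3(BJ)/def2-SVP in the gas phase. Its two ends are separated by a reaction energy that comes to 0.0 kcal/mol between the reactant and the product, each at its lowest located minimum, in electronic energy at M06-2X/def2-TZVP//B3LYP-D3(BJ)/def2-SVP in the gas phase. Set against B3LYP-D3(BJ)/def2-SVP, M06-2X/def2-TZVP//B3LYP-D3(BJ)/def2-SVP raises the barrier, counted from the reactant at its lowest located minimum, by 4.7 kcal/mol; both barriers are in electronic energy in the gas phase.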